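`FC(F)(F)[C:3]#[N+:1][O-:9].CC(C)/[CH:5]=[CH:6]/[N+](=O)[O-]`

The ring in which the bonds change has five atoms: C3, N1 and O9 from one molecule, C5 and C6 from the other. C3, N1 and O9 belong to the nitrile oxide `FC(F)(F)[C:3]#[N+:1][O-:9]`. In this molecule, C3 carries a trifluoromethyl group and is triply bonded to N1, and N1 is bonded to O9. As drawn, N1 bears a formal positive charge and O9 a formal negative charge. C5 and C6 belong to the nitroalkene `CC(C)/[CH:5]=[CH:6]/[N+](=O)[O-]`, where they are the two carbons of the double bond. Each of them carries one hydrogen. C5 also carries an isopropyl group and C6 a nitro group, and these two groups are drawn trans across the double bond.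

The whole change is written as `FC(F)(F)[C:3]#[N+:1][O-:9].CC(C)/[CH:5]=[CH:6]/[N+](=O)[O-]>>CC(C)[C@@H:5]1[O:9][N:1]=[C:3](C(F)(F)F)[C@H:6]1[N+](=O)[O-]`. Two bonds form: C3-C6 joins the carbon of the nitrile oxide to the carbon bearing the nitro group, and O9-C5 joins the oxygen of the nitrile oxide to the carbon bearing the isopropyl group. In the same step, C3-N1 drops to a double bond and C6-C5 drops to a single bond. N1 and O9 carry no formal charge in the product.

The product `CC(C)[C@@H:5]1[O:9][N:1]=[C:3](C(F)(F)F)[C@H:6]1[N+](=O)[O-]` contains every atom of both starting molecules and has one ring, which runs through O9, N1, C3, C6 and C5 and closes back to O9. The trifluoromethyl group stays on C3, which is the ring carbon bonded to N1. The nitro group stays on C6, between C3 and C5, with its own formal charges as drawn in the nitroalkene. The isopropyl group stays on C5, the ring carbon bonded to O9. C5 and C6 each keep their hydrogen, and both are drawn with a defined configuration.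

For this reaction's class there is a card, counted over 37 reactions that we computed ourselves; as drawn, each is a 1,3-dipolar cycloaddition of a nitrile oxide to an alkene, and each has a path that joins its two ends; all of them pair a nitrile oxide with an (E)-1,2-disubstituted alkene, come from parent structures in which the group on the nitrile oxide's carbon and the (E) group on the beta carbon of the nitroalkene are varied, and have 13 to 16 non-hydrogen atoms in all. A barrier counts from the separated molecules; all energies are electronic, at ωB97M-V/def2-TZVP//B3LYP-D3(BJ)/def2-SVP in the gas phase. The card's barriers have a median of 11.5 kcal/mol; eight of ten lie between 8.7 kcal/mol and 14.1 kcal/mol. As an estimate for a member left out, the median of the others has a mean absolute error of 1.8 kcal/mol; for 65% of the members it lies within two kcal/mol. Made without this reaction, the estimate is 11.5 kcal/mol. Calculated, the barrier is 11.4 kcal/mol. That lies inside the span of the card's middle eight tenths. The estimate missed by 0.1 kcal/mol, too high; that is smaller than the card's mean error of 1.8 kcal/mol. At the saddle point, C3-C6 measures 2.10 Å to 2.23 Å in eight of ten of the card's reactions, 2.18 Å by the card's estimate and 2.21 Å in the calculation; O9-C5 measures 2.22 Å to 2.42 Å in eight of ten of the card's reactions, 2.31 Å by the card's estimate and 2.33 Å in the calculation. The saddle point is early, judged by how far the bond changes have come.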